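`c1ccc([CH:7]=[N+:2]=[N-:1])cc1.C1[CH:5]=[CH:3]1`

Start with a ring of five atoms at the transition state, C7, N2, N1, C3 and C5, and see where each of them comes from in this reaction: `c1ccc([CH:7]=[N+:2]=[N-:1])cc1.C1[CH:5]=[CH:3]1>>c1ccc([C@@H:7]2[N:2]=[N:1][C@@H:3]3C[C@H:5]23)cc1`. Which atoms belong to which partner? Three of them, C7, N2 and N1, make up the diazo unit of phenyldiazomethane, and you can read C7 as the carbon that carries the phenyl ring and one hydrogen. As drawn, N2 bears a formal positive charge and N1 a formal negative charge. The other two, C5 and C3, are the doubly bonded carbons of cyclopropene, a three-membered ring closed by one methylene carbon.

Now follow the two ends of the diazo unit. What does C7 meet? It meets C5, and the new bond C7-C5 forms. What about the other end? N1 meets C3, and the new bond N1-C3 forms. So two bonds form, each joining one partner to the other.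

What happens to the bonds already there? C7-N2 is a double bond as drawn in the reactant, and it drops to a single bond. C5-C3 drops to a single bond as well, so the three-membered ring stays and loses its double bond. N1-N2 is drawn as a double bond on both sides of the arrow.

What do you have at the end? The product is a bicycle: a five-membered ring of C7, N2, N1, C3 and C5, sharing the bond C5-C3 with the three-membered ring. The phenyl ring stays on C7, which is now a saturated carbon, and the product as drawn has three stereocentres, C7, C3 and C5.

Each number in a solvent rests on single points at the gas-phase geometries, in electronic energy at B3LYP-D3(BJ)/def2-SVP, and is set against the gas phase; the barrier is counted from the complex of the two partners; up to 0.5 kcal/mol counts as about the same. For the addition of the diazo unit to C5 and C3, the calculation gives a barrier of 10.6 kcal/mol in the gas phase. For acetonitrile, the conductor-like model raises the barrier by 0.2 kcal/mol; SMD raises it by 0.3 kcal/mol: both count as about the same as in the gas phase. For toluene, the conductor-like model raises the barrier by 0.2 kcal/mol; SMD raises it by 0.4 kcal/mol: both count as about the same as in the gas phase. Between the two solvents in the conductor-like model the barrier differs by 0.0 kcal/mol, which counts as about the same. Charges are IAO charges. The labelled atoms are C7, N2 and N1 of the diazo unit with C5 and C3 of the cyclopropene double bond, and at them C7-C5 and N1-C3 form, C7-N2 and C5-C3 drop to a single bond, and N1-N2 is drawn as a double bond on both sides. At the transition state the labelled atoms bear 0.14 e less charge, signs aside, than at the reactant end of the path. In every 100 steps computed alike whose labelled atoms bear over 0.10 e less charge, signs aside, at the transition state, acetonitrile in the conductor-like model lowers the barrier in 31, raises it in 33 and leaves it about the same in 36: this step belongs to the 36 with about the same barrier; in SMD acetonitrile leaves this step's barrier about the same.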